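On seeing `Cc1cccc(N2NC(=O)/C(=C/c3o[c:7](-c4ccccc4F)[cH:6][cH:5]3)C2=O)c1.F[C:2](F)F>>Cc1cccc(N2NC(=O)/C(=C/C3=[CH:5][C@@H:6]([C:2](F)(F)F)[C:7](c4ccccc4F)O3)C2=O)c1`, the forecaster thought of a trifluoromethyl radical adding to a ring carbon of a substituted furan.

The drawing shows an addition of a small carbon radical to a carbon of a five-membered aromatic ring.

Which atoms take part? The ring has five members, one of them an oxygen. C7 is bonded to the ring oxygen and bears the fluorophenyl group, and C6 lies between C7 and C5. The one new bond is C6-C2, where C2 is the carbon of the radical. In the product, C6 carries the trifluoromethyl group and a hydrogen, C6-C7 drops to a single bond, and C7 is drawn with the unpaired electron.

How high should the barrier be? The forecaster reasoned that the trifluoromethyl radical is strongly electrophilic and very reactive. It expected such a radical to add easily to pi systems. The forecaster reasoned that attack at a beta position should be less favourable because the radical formed would be less delocalised. It thought the ring would give up its aromatic stabilisation. It argued that the arylidene unit would lower the electron density available to an electrophilic radical. The forecaster judged that the furan core and the extended pi system should help the transition state. The forecaster expected a positive barrier, higher than for addition to a simple electron-rich alkene.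

And the new bond at the transition state? The forecaster expected an early transition state. It pictured the forming C6-C2 bond as long there.

What does the calculation say on the height? The scale is gas-phase electronic energy, and a barrier counts from the separated molecules, where nothing else is named. The source of geometries and energies is the neural network potential OrbMol v2. The step comes out with a 3.8 kcal/mol barrier. The blind forecast of 5.0 kcal/mol for the barrier lies 1.2 kcal/mol over the calculated value. Only one starting conformer was followed.

How do the two sides compare in energy? The calculation finds a reaction energy of -23.4 kcal/mol between the separate, relaxed molecules of the two sides.

What happens to the ring bonds at C6? The computed structures have C6-C7 at 1.37 Å at the reactant end of the path, beside C5-C6 at 1.41 Å at the reactant end of the path. Next come C6-C7 at 1.39 Å at the transition state and C5-C6 at 1.43 Å at the transition state. Then come C6-C7 at 1.50 Å at the product end of the path and C5-C6 at 1.51 Å at the product end of the path.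

What of the new bond itself? The optimised structure has C6-C2 at 1.54 Å at the product end of the path. The other picture of this bond has C6-C2 at 2.23 Å at the transition state. The forecast of 2.30 Å for C6-C2 is 0.07 Å longer than the calculated value. The potential was fitted to reproduce ωB97M-V/def2-TZVPD. To match DFT on steps of this kind, the energy of the separated reactants was raised by four tenths of a kcal/mol.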